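`Nc1cn[cH:2][n:6]c1`

Two bonds to keep track of. C2-H2 breaks, N6-H2 forms. That is the whole list.

I start from `Nc1cn[cH:2][n:6]c1`. It is a six-membered ring with two ring nitrogens and an amino group on a ring carbon. C2 is the carbon between the two ring nitrogens. It carries H2. N6 is one of its two ring neighbours and carries no hydrogen.

I write down the other end: `NC1=C[NH:6][C-:2]=[N+]=C1`. The former H2 now stands on N6. C2 has no hydrogen left and is drawn with a negative formal charge. The other ring nitrogen, next to C2, is drawn with a positive formal charge. The amino group is untouched. The ring stays a ring of six atoms.

So H2 moves from one atom to its direct neighbour. At the saddle point the reacting atoms C2, H2 and N6 form a ring of three atoms. I commit to that picture: one hydrogen, one hop, one step.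

The geometries come next. The saddle point and the minima on both sides were optimised at B3LYP-D3(BJ)/def2-SVP. Every other level is a single point on those geometries.

Now my questions. How high is the climb for this hop? What does each of the other levels give for it? How much does the number move when the level changes? And where does the product end lie in energy?

One convention before any energy: unless something else is named, an energy here is an electronic energy at B3LYP-D3(BJ)/def2-SVP in the gas phase, and a barrier is counted from the minimum at the reactant end of the path.

Barriers now, level by level. The calculation gives this result: on the geometries optimised at B3LYP-D3(BJ)/def2-SVP, the saddle point's and those of the minima on both sides, the barrier in electronic energy above the minimum at the reactant end of the path in the gas phase comes to 93.3 kcal/mol at B3LYP-D3(BJ)/def2-SVP, 93.2 kcal/mol at B3LYP/def2-SVP, 93.5 kcal/mol at M06-2X/def2-TZVP and 93.0 kcal/mol at ωB97M-V/def2-TZVP.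

Next, the reaction energies, in the same order of levels. At the geometry's own level the calculation gives a reaction energy of 53.1 kcal/mol in electronic energy between the minima at the two ends of the path at B3LYP-D3(BJ)/def2-SVP in the gas phase. With the dispersion term left out it gives a reaction energy of 53.1 kcal/mol in electronic energy between the minima at the two ends of the path at B3LYP/def2-SVP//B3LYP-D3(BJ)/def2-SVP in the gas phase. The third level in my order gives a reaction energy of 51.8 kcal/mol in electronic energy between the minima at the two ends of the path at M06-2X/def2-TZVP//B3LYP-D3(BJ)/def2-SVP in the gas phase. The fourth gives a reaction energy of 50.8 kcal/mol in electronic energy between the minima at the two ends of the path at ωB97M-V/def2-TZVP//B3LYP-D3(BJ)/def2-SVP in the gas phase.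

Now the shifts of the barrier against the geometry's own level. I take the dispersion term as the opening item: at B3LYP-D3(BJ)/def2-SVP, in electronic energy, the D3(BJ) dispersion term moves the barrier, counted from the minimum at the reactant end of the path, by 0.2 kcal/mol, which counts as about the same. Then I turn to the third level, and the calculation finds that in electronic energy in the gas phase, the change from B3LYP-D3(BJ)/def2-SVP to M06-2X/def2-TZVP//B3LYP-D3(BJ)/def2-SVP moves the barrier, counted from the minimum at the reactant end of the path, by 0.1 kcal/mol, which counts as about the same. One level remains, and for it the calculation finds that in electronic energy in the gas phase, the change from B3LYP-D3(BJ)/def2-SVP to ωB97M-V/def2-TZVP//B3LYP-D3(BJ)/def2-SVP moves the barrier, counted from the minimum at the reactant end of the path, by 0.3 kcal/mol, which counts as about the same.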